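Look at what surrounds the sulfur in this reaction: `C[C:2]1=[CH:10][CH:7]=[C:4](c2cccnc2)[CH2:1][S:8](=O)(=O)[CH2:6]1>>C[C:2](/[CH:10]=[CH:7]\[C:4](c1cccnc1)=[CH2:1])=[CH2:6].O=[S:8]=O`. S8 carries two oxygens and sits in the ring between two methylene carbons, C1 and C6. What stands next to those methylene groups? C1 is bonded to C4, which bears a pyridine ring, attached at the position meta to its nitrogen, and C4 is double-bonded to C7. C6 is bonded to C2, which bears a methyl group and is double-bonded to C10. As drawn, from left to right, this step is a cheletropic loss of sulfur dioxide from a 2,7-dihydrothiepine 1,1-dioxide to a hexa-1,3,5-triene whose middle double bond is cis along the chain.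

Count the ring of the reactant and you reach seven atoms: six carbons and the sulfur. Which bonds must break? Two, C1-S8 and C6-S8, and S8 leaves with its two oxygens as `O=S=O`. What do you have in the carbon skeleton then? You have the open chain `[CH2:6]=[C:2](C)/[CH:10]=[CH:7]\[C:4](=[CH2:1])c1cccnc1`, and its new bonding runs along all six chain carbons. C1-C4 rises to a double bond, which makes C1 a methylene end on the carbon bearing the pyridine ring. C2-C6 rises to a double bond, which makes C6 a methylene end on the carbon bearing the methyl group. C7-C10 rises to a double bond, while C4-C7 and C10-C2 each drop to a single bond.

Both barriers are electronic energies in the gas phase, counted from the reactant at its lowest located minimum, on geometries from B3LYP-D3(BJ)/def2-SVP. This step's barrier reads 21.0 kcal/mol at B3LYP/def2-SVP and 22.7 kcal/mol at B3LYP-D3(BJ)/def2-SVP, a move by +1.7 kcal/mol. In its class 137 steps are computed alike, median move +1.6 kcal/mol; eight of ten of those steps lie between +0.9 kcal/mol and +1.8 kcal/mol: this step lies inside that span. For a next step computed alike expect the barrier at B3LYP-D3(BJ)/def2-SVP within 0.7 kcal/mol of its barrier at B3LYP/def2-SVP plus the class's median: of the steps counted, eight of ten or more bear that out. Before anything is added, this step's two barriers stand 1.7 kcal/mol apart; adding the median gives 22.6 kcal/mol and leaves 0.1 kcal/mol: within the allowance. This step belongs to the 137 steps counted. On the same geometries the more reliable ωB97M-V/def2-TZVP gives this step a barrier of 38.5 kcal/mol.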